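Which bonds change in `C[C@H:1]1[NH:5]N[C:6](=O)[CH2:8]1>>C[CH:1]=[CH2:8].O=[C:6]1N[NH:5]1`, and how far, and which way, is the barrier of a step of this class corrected? The bonds change in a ring of four atoms at the saddle point: C1, N5, C6 and C8. In this step a carbon-nitrogen bond forms, a carbon-carbon bond breaks, a carbon-nitrogen bond breaks and a carbon-carbon single bond becomes a double bond; the steps of its class, steps that start from one molecule, taken from two public data sets and computed anew, all share this pattern of bonds between the same elements. In the steps of one class the same bonds change and the same ones share an atom; the members have at most 10 non-hydrogen atoms.

The reactant `C[C@@H:1]1[CH2:8][C:6](=O)N[NH:5]1` is a saturated five-membered ring of three carbons and two adjacent nitrogens. C1 is its one stereocentre: it bears a methyl group and a hydrogen and is bonded to N5 and C8. N5 bears a hydrogen and is bonded to the other ring nitrogen, which has no label, bears a hydrogen too and is bonded to C6. C6 is a carbonyl carbon, and C8 is the methylene carbon between C6 and C1.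

In this step C1-N5 breaks and C8-C6 breaks, which opens the ring at two places. N5-C6 forms, and C1-C8 rises to a double bond. Two molecules result. One is propene, `[CH2:8]=[CH:1]C`, in which C1 bears the methyl group and one hydrogen and is no stereocentre any more, and C8 is a methylene end. The other is `O=[C:6]1N[NH:5]1`, a new three-membered ring of C6, N5 and the unlabelled nitrogen, in which C6 bears the carbonyl oxygen and is bonded to both nitrogens.

Measured from the minimum at the reactant end of the path, the two barriers share one level, B3LYP-D3(BJ)/def2-SVP, which also gave geometries and harmonic frequencies; the gas counts as ideal, 1 atm, 298.15 K; in this class one molecule passes through the saddle point. To the electronic barrier are added the changes in zero-point energy and thermal enthalpy and the entropy term, which is minus the temperature times the change in entropy. This step's barrier goes from 93.1 kcal/mol in electronic energy to 87.9 kcal/mol in free energy: by -5.2 kcal/mol. By itself the entropy term is -1.2 kcal/mol: on one molecule's way to the saddle point, translation and nearly all rotation stay as they were. Counted over 387 of the class's steps, the correction has a median of -1.9 kcal/mol; the middle four fifths reach from -3.4 kcal/mol to -0.8 kcal/mol; the step told here lies under that range. On a further step of the class take 1.9 kcal/mol off the electronic barrier and keep a margin of 1.5 kcal/mol: that held in at least four of five counted steps. For this step the median correction gives 91.2 kcal/mol, the computed barrier 87.9 kcal/mol: a gap of 3.3 kcal/mol, outside the margin.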